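A: What the forecaster could see was the reactant `C#[C:1][NH:5]C[C:4](=C)[NH2:8]`, the two products `C=[C:4]1C[NH:5]1` and `C#[C:1][NH2:8]`, the list of bonds that change, and what was asked. What it lacked was every number of the calculation.

B: Then read the drawing for me.

A: In the reactant N5 is bonded to C1 and N8 is bonded to C4. In the products N5 is bonded to C4 inside a three-membered ring, and N8 is bonded to C1. So N5-C4 forms, N8-C1 forms, C4-N8 breaks and N5-C1 breaks. The four reacting atoms make a ring of four atoms at the transition state.

B: How did the forecaster get from there to a barrier?

A: The forecaster reasoned that a four-center exchange of two single bonds with no polar driving force would be costly, since it expected poor orbital overlap at the corners of the ring. It thought that closing the three-membered ring would demand angle bending on top of that. It reasoned that C1 would have to take up one nitrogen and give up the other in an arrangement at odds with a linear alkyne. A high barrier was what it expected.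

B: And the look of the transition state?

A: The forecaster thought that the reactant would give up its enamine conjugation, so it expected the products to lie well above the reactant. The forecaster concluded that the transition state should be late, with both old bonds stretched. It expected C4-N8 to be somewhat longer than N5-C1, since it thought that the carbon losing conjugation would release its nitrogen more readily than the alkyne carbon.

B: Now the geometry of the saddle point itself.

A: The calculation gives 1.75 Å for N5-C4 and 1.50 Å for N8-C1 and 1.97 Å for C4-N8 and 1.46 Å for N5-C1 at the transition state.

B: Lengths alone say only so much. What about bond orders?

A: A word on definitions: the charges are IAO charges and the bond orders are of Wiberg's kind, in the IAO basis, at B3LYP-D3(BJ)/def2-SVP on the data set's geometries. Among the breaking bonds, the bond order of N5-C1 at the transition state, 0.90, is larger than that of C4-N8, 0.44. Among the forming bonds, the bond order of N8-C1 at the transition state, 0.87, is larger than that of N5-C4, 0.58.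

B: How far has each bond changed?

A: For the breaking pair, C4-N8 has made 62% of its change in bond order at the transition state, and N5-C1 has made 20% of its change in bond order. For the forming pair, N5-C4 has made 53% of its change in bond order, and N8-C1 has made 73% of its change in bond order. Over all four, the four forming and breaking bonds have made 52% of their change in bond order on average.

B: Before any energy, the convention please.

A: For the energies, barriers are counted from the reactant as the data set optimised it on its own; unless something else is named they are given in electronic energy, in the gas phase, at B3LYP-D3/TZVP. The RGD1 data set reports no path followed from this saddle point at a DFT level; it assigned the saddle point to this reaction with a trained classifier; the energies, at B3LYP-D3/TZVP, are the set's own, and the bond orders and charges are ours, at B3LYP-D3(BJ)/def2-SVP on the set's geometries.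

B: How high, then?

A: The calculation gives a barrier of 110.6 kcal/mol in electronic energy at B3LYP-D3/TZVP in the gas phase (above the reactant as the data set optimised it on its own). Between the two sides it gives a 44.6 kcal/mol reaction energy in electronic energy at B3LYP-D3/TZVP in the gas phase (between the molecules of the two sides, each as the data set optimised it on its own).

B: And the way back?

A: For that direction the calculation gives a reverse barrier of 66.0 kcal/mol in electronic energy at B3LYP-D3/TZVP in the gas phase (above the separate products, each as the data set optimised it on its own).

B: Then the verdicts, item by item. The barrier?

A: On the barrier: the blind forecast of 62.0 kcal/mol for the barrier in electronic energy at B3LYP-D3/TZVP in the gas phase (above the reactant as the data set optimised it on its own) came out 48.6 kcal/mol too low.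

B: The character of the transition state?

A: On its position: the blind forecast that the transition state would be late does not hold: the saddle point is central.

B: The two breaking bonds?

A: On C4-N8: the blind forecast of 2.00 Å for C4-N8 at the transition state came out 0.03 Å too long, which counts as a hit. On N5-C1: the forecast of 1.92 Å for N5-C1 came out 0.46 Å too long.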